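`C[C:6](=[O:2])[N-:8][N+:9]#[C:5]c1ccc(OC(F)(F)F)cc1`

A methyl group on the carbonyl carbon C6 and a phenyl ring on C5, with a trifluoromethoxy group para to the ring's link to C5: those are the groups next to the reacting atoms in `C[C:6](=[O:2])[N-:8][N+:9]#[C:5]c1ccc(OC(F)(F)F)cc1>>C[c:6]1[o:2][c:5](-c2ccc(OC(F)(F)F)cc2)[n:9][n:8]1`. The step drawn here, read from left to right, is a ring closure of an N-acyl nitrile imine to a 1,3,4-oxadiazole. The reactant is an open chain of five labelled atoms: O2, C6, N8, N9, C5. O2 is doubly bonded to C6, and C6 is singly bonded to N8. N8 carries the formal negative charge, N9 carries the formal positive charge, and N9 is triply bonded to C5. The molecule as a whole is neutral. O2 and C5 are the two ends of that chain, and they are the atoms that meet: C5-O2 is the one bond that forms, and it closes the chain on itself. No bond breaks as drawn. The rest is a shift of multiple bonds along the chain: C6-O2 drops to a single bond, N8-C6 rises to a double bond, and C5-N9 goes from triple to double. The product, `C[c:6]1[n:8][n:9][c:5](-c2ccc(OC(F)(F)F)cc2)[o:2]1`, is a five-membered ring with both formal charges gone. In it, C5 bears the aryl ring, O2 and N9, while C6 bears the methyl group, O2 and N8. Geometries from B3LYP-D3(BJ)/def2-SVP; on them electronic energies in the gas phase, barriers from the reactant at its lowest located minimum. From M06-2X/def2-TZVP to ωB97M-V/def2-TZVP this step's barrier goes from 7.6 kcal/mol to 4.4 kcal/mol: by -3.2 kcal/mol. The class's own record, 102 steps computed alike: a median move of -3.2 kcal/mol, eight of ten from -3.6 kcal/mol to -3.1 kcal/mol: this step lies inside that span. For a next step computed alike expect the barrier at ωB97M-V/def2-TZVP within 0.4 kcal/mol of its barrier at M06-2X/def2-TZVP plus the class's median: the sum lay that near in eight of ten or more of the steps counted. With nothing added this step's barriers at M06-2X/def2-TZVP and at ωB97M-V/def2-TZVP lie 3.2 kcal/mol apart; the class's median added gives a sum of 4.4 kcal/mol, 0.0 kcal/mol away: within the allowance. This step is itself among the 102 steps counted.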